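Look at the drawing with me: `Fc1c(F)c(F)c([N:8]=[N+:1]=[N-:9])c(F)c1F.CO[C:2]#[CH:7]>>CO[c:2]1[n:9][n:1][n:8](-c2c(F)c(F)c(F)c(F)c2F)[cH:7]1`. What sits on the reacting atoms? On the left you have a chain of three nitrogens. N8 carries the pentafluorophenyl ring, N1 in the middle is drawn with a positive formal charge, and N9 at the free end is drawn with a negative one. On the triple bond, C2 carries the methoxy group through its oxygen, and C7 carries a single hydrogen. The step drawn here, read from left to right, is a 1,3-dipolar cycloaddition of an azide to an alkyne. Partner A is `[N-:9]=[N+:1]=[N:8]c1c(F)c(F)c(F)c(F)c1F`, which bears N1, N8 and N9, and partner B is `[CH:7]#[C:2]OC`, which bears C2 and C7. Now read the right-hand side. Two bonds have to form, N8-C7 and N9-C2. The product is drawn with a new five-membered ring. You will find the methoxy group still on C2 and the fluorinated ring still on N8.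

What would you make of this drawing with no calculation at hand? Here is how the forecaster reasoned from the structures alone. The forecaster reasoned that the methoxy group would polarize the triple bond and give C7 nucleophilic character. It reasoned that the pentafluorophenyl ring would drain density from the azide and, mistakenly, that this would make N8 its electrophilic site, which in an azide is the terminal nitrogen, N9. On that mistaken premise, the forecaster expected donation from C7 into N8 to lead the event. N8-C7 should therefore be the bond further along at the transition state, and N9-C2 should trail it. The forecaster pictured N8-C7 as the shorter of the two at that point and N9-C2 as the longer. It thought that the good donor-acceptor match would bring the barrier down.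

Now go to the saddle point. How long are the two new bonds there? The optimised structure has lengths of 2.25 Å for N8-C7 and 2.19 Å for N9-C2 at the transition state. For N8-C7, the forecast of 2.12 Å for N8-C7 turned out 0.13 Å too short, which counts as a hit. The forecast of 2.40 Å for N9-C2 turned out 0.21 Å too long.

How far has each bond come? Bond orders are Wiberg bond orders in the IAO basis and charges are IAO charges, at B3LYP-D3(BJ)/def2-SVP. N8-C7 has made 20% of its change in bond order at the transition state, and N9-C2 has made 22% of its change in bond order. The bond order of N8-C7 at the transition state, 0.25, and that of N9-C2, 0.29, are about the same. As for the balance between the two, the blind forecast that N8-C7 would be further along than N9-C2 at the transition state does not hold: N9-C2 and N8-C7 are about equally far along at the transition state. And the bonds that each partner brings along? In the same structure you find N1-N9 with a bond order of 2.11 at the transition state and C7-C2 with a bond order of 2.39.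

Where does this point lie on the path? The transition state is early, and the two forming bonds have made 21% of their change in bond order on average at the transition state. How many stages do you need to describe it? Along the path the bonds change in one stage.

Which partner gives electrons? Partner B has given up 0.09 e of charge at the transition state, and partner A has taken up 0.09 e of charge at the transition state. Turn to the frontier orbitals for the same question: the gap from the HOMO of partner A to the LUMO of partner B at B3LYP-D3(BJ)/def2-SVP, 8.3 eV, is larger than the gap from the HOMO of partner B to the LUMO of partner A at B3LYP-D3(BJ)/def2-SVP, 4.9 eV.

Energies come next: unless something else is named, an energy here is an electronic energy at ωB97M-V/def2-TZVP on geometries from B3LYP-D3(BJ)/def2-SVP in the gas phase and a barrier is counted from the complex of the two partners. What does it cost to bend each partner into shape? The electronic distortion energy of partner A at B3LYP-D3(BJ)/def2-SVP in the gas phase, 18.0 kcal/mol, is larger than that of partner B, 10.4 kcal/mol. Against that cost stands an electronic interaction energy of -15.1 kcal/mol between the two distorted partners at the transition state at B3LYP-D3(BJ)/def2-SVP in the gas phase.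

So how high is the climb? The calculation gives a 25.2 kcal/mol barrier at ωB97M-V/def2-TZVP//B3LYP-D3(BJ)/def2-SVP in the gas phase, in electronic energy, above the complex of the two partners. The blind forecast of 19.0 kcal/mol for the barrier in electronic energy above the complex of the two partners at ωB97M-V/def2-TZVP//B3LYP-D3(BJ)/def2-SVP in the gas phase turned out 6.2 kcal/mol too low. And where does the step end? It ends with a reaction energy of -73.8 kcal/mol at ωB97M-V/def2-TZVP//B3LYP-D3(BJ)/def2-SVP in the gas phase, in electronic energy, between the minima at the two ends of the path.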